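Note to self, one step to keep straight: `C[Si](C)(C)O[C:2]1=[C:9](C#N)[C@@H:7]2O[C@H:1]1[CH:4]=[CH:5]2>>C[Si](C)(C)O[C:2]#[C:9]C#N.o1[cH:7][cH:5][cH:4][cH:1]1`.

The forecaster pictured a furan ring trapped by an alkyne in the bridged ether. As drawn, from left to right, this step is a retro-Diels-Alder loss of an alkyne from a 7-oxanorbornadiene to a furan.

Read the drawing slowly. The bridging oxygen joins C1 and C7. The carbon ring bridged by it has six members. C2 and C9 share a double bond, and so do C4 and C5. C2 carries the silyloxy group and C9 carries the cyano group. Two bonds break, C7-C9 and C1-C2. The two-carbon piece leaves as the alkyne, with C2 and C9 joined by a triple bond. The other five ring atoms stay behind as furan. There C7-C5 rises to a double bond, C4-C1 rises to a double bond and C5-C4 drops to a single bond.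

The forecaster reasoned that the return of the furan ring would be the driving force of the step. It judged the height of the barrier from that, as one for a pericyclic bond cleavage. The forecaster reasoned that the two substituents would make the step asynchronous. The silyloxy group should act as a strong donor, and the cyano group should act as a strong acceptor. The departing alkyne would then be push-pull polarized. The forecaster argued from the forward cycloaddition of an electron-rich diene with such a partner. In that direction the bond to the donor-bearing carbon should form early, and the bond to the acceptor-bearing carbon should trail it. Run backwards, C7-C9 should be the bond further along in breaking. Negative charge would build on C9 with help from the cyano group, and positive character would build at C2 with help from the oxygen lone pair. The forecaster expected C7-C9 to be clearly longer than C1-C2 at the transition state. It judged both bonds to be stretched past a single bond and still unsevered, and it pictured a furan ring only partly flattened. The forecaster concluded that the transition state would be central.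

Now to the calculation, one item at a time. The saddle point of this step has a single imaginary frequency of 424i cm-1.

Lengths come next, one bond per side. Take the cyano side: the optimised structures have C7-C9 at 1.56 Å at the reactant end of the path and C7-C9 at 2.54 Å at the transition state. The forecast of 2.40 Å for C7-C9 is 0.14 Å shorter than the calculated value and counts as a hit. On the silyloxy side there is C1-C2 at 1.55 Å at the reactant end of the path and C1-C2 at 1.91 Å at the transition state. The forecast of 2.10 Å for C1-C2 is 0.19 Å longer than the calculated value.

Then bond orders. Bond orders are Wiberg bond orders in the IAO basis and charges are IAO charges, at B3LYP-D3(BJ)/def2-SVP. The two breaking bonds show a bond order of 0.21 for C7-C9 at the transition state and a bond order of 0.48 for C1-C2. What about the bonds around the ring? The computed saddle point has a bond order of 1.39 for C7-C5, a bond order of 1.26 for C4-C1 and a bond order of 1.50 for C5-C4. And the carbons of the departing alkyne? They share a bond order of 2.09 for C2-C9.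

How far has each breaking bond travelled? C7-C9 stands at 77% of its change in bond order, and C1-C2 stands at 49% of its change in bond order. The two breaking bonds have made 63% of their change in bond order on average. The blind forecast that the transition state would be central does not hold: the saddle point is late.

What does the motion over the saddle look like? Along the path the bonds change in one stage, with a synchronicity of 0.77 at the transition state. Of the stretching of the two breaking bonds in the imaginary mode, C1-C2 makes up 77%.

Final question, the energies. Unless something else is named, an energy here is a free energy (low modes after Grimme, 1 M) at ωB97M-V/def2-TZVP on geometries from B3LYP-D3(BJ)/def2-SVP in the gas phase, and a barrier is counted from the minimum at the reactant end of the path. For the step as a whole the calculation has a 13.6 kcal/mol reaction energy in free energy (low modes after Grimme, 1 M) between the minima at the two ends of the path at ωB97M-V/def2-TZVP//B3LYP-D3(BJ)/def2-SVP in the gas phase. The climb to the saddle point comes out as a barrier of 41.6 kcal/mol in free energy (low modes after Grimme, 1 M) above the minimum at the reactant end of the path at ωB97M-V/def2-TZVP//B3LYP-D3(BJ)/def2-SVP in the gas phase. The blind forecast of 28.0 kcal/mol for the barrier in free energy (low modes after Grimme, 1 M) above the minimum at the reactant end of the path at ωB97M-V/def2-TZVP//B3LYP-D3(BJ)/def2-SVP in the gas phase lies 13.6 kcal/mol under the calculated value.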